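What could be known before any calculation? The forecaster could see the two drawn molecules, the product, the list of bonds that change and the setting of the question. It could see no energy, no length and no bond order. The reaction is `[CH2:3]=[CH:8][CH:5]=[O:9].CCO[CH:4]=[CH2:6]>>CCO[C@H:4]1[CH2:3][CH:8]=[CH:5][O:9][CH2:6]1`, and partner A is `[CH2:3]=[CH:8][CH:5]=[O:9]`, which bears C3, C5, C8 and O9, and partner B is `[CH2:6]=[CH:4]OCC`, which bears C4 and C6. Read from the drawings, C3-C4 forms and O9-C6 forms, so a ring closes. In the same step C3-C8 drops to a single bond, C5-O9 drops to a single bond, C4-C6 drops to a single bond, and C8-C5 rises to a double bond. The reacting atoms form a ring of six atoms at the transition state, and the arrangement is endo.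

From there the forecaster reasoned about how the two new bonds would share the work. It reasoned that the ethoxy group would push electron density toward C6, and that C3 would be an electron-poor position. The forecaster argued that positive charge would develop on C4 and would be steadied by the oxygen substituent there. C3-C4 was therefore expected to be the bond with the greater benefit from this pairing (a mistake in the reasoning, since this polarity favours joining C3 to C6, not to C4), and O9-C6 was expected to stay long at the saddle point. The forecaster thought that such a polar encounter should cost a moderate climb from the complex. It reasoned that with one bond partly made and the other scarcely begun the transition state should be early.

What has to be known first is whether there is one saddle point and what moves in it. The optimised structure has a single imaginary frequency of 612i cm-1, and along the path the bonds change in one stage. How close have the carbon atoms come? The geometry shows C3-C4 at 1.99 Å at the transition state; the forecast of 2.05 Å for C3-C4 is 0.06 Å longer than the calculated value and counts as a hit. For scale, the ring once closed has C3-C4 at 1.53 Å at the product end of the path. And the oxygen end of the ring? There the saddle point has O9-C6 at 2.10 Å at the transition state. The forecast of 2.65 Å for O9-C6 is 0.55 Å longer than the calculated value. In the finished ring the calculation finds O9-C6 at 1.42 Å at the product end of the path.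

A length alone does not say how much bonding is there, and a second measure is needed. For that measure, by bond order is meant the Wiberg bond order in the IAO basis, by charge the IAO charge, at B3LYP-D3(BJ)/def2-SVP. On this scale the bond order of C3-C4 at the transition state, 0.49, is larger than that of O9-C6, 0.35. Set against the whole change of each bond, C3-C4 stands at 50% of its change in bond order at the transition state, and O9-C6 stands at 36% of its change in bond order. The motion along the imaginary mode can be asked the same thing: of the stretching of the two forming bonds in the imaginary mode, C3-C4 makes up 72%. The bonds that only change their order can be questioned too. The former double bonds appear as C3-C8 with a bond order of 1.36 at the transition state, C5-O9 with a bond order of 1.49 and C4-C6 with a bond order of 1.38, while the coming double bond appears as C8-C5 with a bond order of 1.40. As one figure for the whole set, the analysis returns a synchronicity of 0.85 at the transition state. Where on the way from reactants to product does all this place the saddle point? For the forming pair, the two forming bonds have made 43% of their change in bond order on average at the transition state. On that question of position, the blind forecast that the transition state would be early does not hold: the transition state is central.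

Which way does charge go between the molecules? The frontier orbitals come before the charges here: the gap from the HOMO of partner B to the LUMO of partner A at B3LYP-D3(BJ)/def2-SVP, 4.2 eV, is smaller than the gap from the HOMO of partner A to the LUMO of partner B at B3LYP-D3(BJ)/def2-SVP, 8.1 eV. At the saddle point partner B has given up 0.20 e of charge at the transition state. Atom by atom, C6 carries a charge of -0.41 e on C6 at the reactant end of the path and a charge of -0.21 e on C6 at the transition state.

What remains is the height of the climb, and an energy needs its convention stated: what follows is free energy (harmonic, 1 atm) at ωB97M-V/def2-TZVP on geometries from B3LYP-D3(BJ)/def2-SVP in the gas phase wherever nothing else is named, with each barrier counted from the complex of the two partners. What does the ring closure give back? Between the ends of the path there is a reaction energy in free energy (harmonic, 1 atm) between the minima at the two ends of the path at ωB97M-V/def2-TZVP//B3LYP-D3(BJ)/def2-SVP in the gas phase that comes to -15.4 kcal/mol. The way over the saddle point costs a barrier in free energy (harmonic, 1 atm) above the complex of the two partners at ωB97M-V/def2-TZVP//B3LYP-D3(BJ)/def2-SVP in the gas phase that comes to 38.3 kcal/mol. Against this figure, the blind forecast of 22.0 kcal/mol for the barrier in free energy (harmonic, 1 atm) above the complex of the two partners at ωB97M-V/def2-TZVP//B3LYP-D3(BJ)/def2-SVP in the gas phase lies 16.3 kcal/mol under the calculated value.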